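`N#Cc1cccc([C@@H:6]2[CH:4]=[CH:8][CH2:9][S:7]2(=O)=O)c1>>N#Cc1cccc(/[CH:6]=[CH:4]/[CH:8]=[CH2:9])c1.O=[S:7]=O`

`CC(C)(C)[C@@H:6]1[CH:4]=[CH:8][CH2:9][S:7]1(=O)=O>>CC(C)(C)/[CH:6]=[CH:4]/[CH:8]=[CH2:9].O=[S:7]=O`

Each of the two reactions drawn here, read from left to right, is a cheletropic loss of sulfur dioxide from a 3-sulfolene to a diene.

Only one thing differs between these two drawings: the group on C6, which is a 3-cyanophenyl ring in the 3-cyanophenyl member and a tert-butyl group in the tert-butyl member. Each reactant is a five-membered ring of four carbons and one sulfur, and that sulfur carries two doubly bonded oxygens. Reading round the ring by labels: S7 is bonded to C6, C6 to C4, C4 to C8 through the ring's double bond, C8 to C9, and C9 back to S7. C6 bears one hydrogen plus the varied group, and C9 is a methylene. For both members the bond changes are the same. C6-S7 breaks and C9-S7 breaks. No bond forms between atoms that were apart. C6-C4 rises to a double bond, C8-C9 rises to a double bond, and C4-C8 drops to a single bond. The varied group sits directly on C6, a reacting atom. Note for the aryl case: the cyano group is further off, meta on the benzene ring to the bond that joins that ring to C6. In the tert-butyl member, a central carbon with three methyl groups is what joins C6. The products are an open-chain diene running C6, C4, C8, C9, with the varied group on its C6 end and the C6-C4 double bond drawn trans, and sulfur dioxide, which holds S7 and both oxygens.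

A barrier means, for both members, the height above the reactant at its lowest located minimum; gaps of 1.0 kcal/mol or less are left uncalled; one set of geometries, from B3LYP-D3(BJ)/def2-SVP, serves both levels; all barriers here are electronic energies in the gas phase.

The 3-cyanophenyl member's barrier stands at 27.1 kcal/mol and the tert-butyl member's at 28.9 kcal/mol at M06-2X/def2-TZVP, a gap of 1.8 kcal/mol with the 3-cyanophenyl member as the lower.

The barriers at ωB97M-V/def2-TZVP are 29.8 kcal/mol for the 3-cyanophenyl member and 31.0 kcal/mol for the tert-butyl member; the gap is 1.2 kcal/mol, and the lower barrier is the 3-cyanophenyl member's.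

Set against M06-2X/def2-TZVP, ωB97M-V/def2-TZVP moves the 3-cyanophenyl member's barrier by +2.7 kcal/mol and the tert-butyl member's by +2.1 kcal/mol; the tert-butyl member's barrier less the 3-cyanophenyl member's makes a gap of +1.8 kcal/mol before the change and of +1.2 kcal/mol after, a move of 0.6 kcal/mol.

For the 397 pairs counted in this class, which 293 reactions make up, a barrier's move has a median size of 2.1 kcal/mol, a gap's move one of 0.2 kcal/mol, and eight of ten gaps move by no more than 0.4 kcal/mol; of the 240 pairs whose gap is called at M06-2X/def2-TZVP, the order at ωB97M-V/def2-TZVP is the same in 227, the reverse in none and too close to call in 13; this pair is among those counted.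

Where a further pair of the class comes in, take the gap at M06-2X/def2-TZVP as the estimate of the gap at ωB97M-V/def2-TZVP, usually to within 0.4 kcal/mol; against a gap's 0.2 kcal/mol, a barrier's own median move is 2.1 kcal/mol: twice as much or more; what is counted is what the change of level does to a pair's gap, not the error of either level.

Here the gap moves by 0.6 kcal/mol, which is beyond the allowance of 0.4 kcal/mol; the pair's order holds: the 3-cyanophenyl member has the lower barrier at M06-2X/def2-TZVP and at ωB97M-V/def2-TZVP.

How often such an estimate holds was counted on some computed cases of the class; for further cases it may hold less often.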